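Student: When these two molecules react, `C/[N+:3]([CH2-:9])=[CH:8]\[C:2](C)=O.Br[C:6]#[CH:5]>>C[N:3]1[CH2:9][C:6](Br)=[CH:5][C@@H:8]1[C:2](C)=O`, how high is the barrier, and what does the transition state look like?

Tutor: Start with a forecaster who sees only these structures. The forecaster reasoned that the acetyl group on C8 would pull electron density away from that carbon. It supposed, probably mistakenly, that the unsubstituted carbon C9 would then keep more of the negative charge and be the more nucleophilic end; the acetyl group stabilises that charge at the enolate-like C8, which is the likelier nucleophilic end. The forecaster thought that bromine on C6 would make that alkyne carbon the more electrophilic one.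

Now read the drawing with me. C9 carries the formal negative charge and N3 the formal positive charge, and N3 is double-bonded to C8. C2 is the carbonyl carbon of the acetyl group, and it hangs on C8. C5 and C6 are joined by a triple bond, and C6 bears the bromine. Two bonds form, C8-C5 and C9-C6. The product is a five-membered ring with one nitrogen in it.

The step drawn here, read from left to right, is a 1,3-dipolar cycloaddition of an azomethine ylide to an alkyne. Partner A is `[CH2-:9]/[N+:3](C)=[CH:8]/[C:2](C)=O`, which bears C2, N3, C8 and C9, and partner B is `[CH:5]#[C:6]Br`, which bears C5 and C6.

The forecaster concluded that C9-C6 would be the shorter distance at the transition state and that C8-C5 would be the longer one. It reasoned that the cost of losing conjugation at C8 would stretch C8-C5 further. The forecaster judged partner A to be reactive and the step to be strongly exothermic, so it reasoned that the transition state would be early. It reasoned that the stabilisation by the acetyl group and the lost conjugation at C8 would add to the barrier.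

Hold on to those expectations while we walk through the calculation. The path has a single stage, and its saddle point has a single imaginary frequency of 319i cm-1.

Let us begin at the acetyl-bearing end. There the optimised structure has C8-C5 at 2.59 Å at the transition state. The forecast of 2.45 Å for C8-C5 proved 0.14 Å too short, which counts as a hit. The methylene end of partner A has C9-C6 at 2.37 Å. The forecast of 2.20 Å for C9-C6 proved 0.17 Å too short. For scale, the path ends with C8-C5 at 1.53 Å at the product end of the path and C9-C6 at 1.52 Å.

How far have the bonds come, then? Here charges are IAO charges and bond orders are Wiberg bond orders in the IAO basis, at B3LYP-D3(BJ)/def2-SVP. The two new contacts show a bond order of 0.17 for C8-C5 at the transition state and a bond order of 0.23 for C9-C6. Around them stand a bond order of 2.62 for C5-C6, a bond order of 1.17 for C8-C2 and a bond order of 1.42 for C9-N3. C8-C5 has made 18% of its change in bond order, and C9-C6 has made 23% of its change in bond order. On average the two forming bonds stand at 20% of their change in bond order. The blind forecast that the transition state would be early holds: this is an early transition state.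

What moves along the reaction coordinate at that point? C9-C6 makes up 81% of the stretching of the two forming bonds in the imaginary mode, and C8-C5 makes up 19% of the stretching of the two forming bonds in the imaginary mode.

Has charge passed between the partners? Partner A has given up 0.14 e of charge at the transition state, and partner B has taken up 0.14 e of charge at the transition state.

Which pair of frontier orbitals lies closer? Partner A has the HOMO of partner A at -5.2 eV at B3LYP-D3(BJ)/def2-SVP and the LUMO of partner A at -1.5 eV at B3LYP-D3(BJ)/def2-SVP. Partner B has the HOMO of partner B at -7.4 eV at B3LYP-D3(BJ)/def2-SVP and the LUMO of partner B at 0.0 eV at B3LYP-D3(BJ)/def2-SVP. The gap from the HOMO of partner B to the LUMO of partner A at B3LYP-D3(BJ)/def2-SVP, 5.9 eV, is larger than the gap from the HOMO of partner A to the LUMO of partner B at B3LYP-D3(BJ)/def2-SVP, 5.2 eV.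

That leaves the energy, which is what you asked about at the start. Energies are given in electronic energy at M06-2X/def2-TZVP//B3LYP-D3(BJ)/def2-SVP in the gas phase and a barrier is counted from the separated molecules, unless something else is named. Reshaping the partners comes at a price, and we can read it one partner at a time. Partner A brings an electronic distortion energy of partner A of 5.0 kcal/mol at B3LYP-D3(BJ)/def2-SVP in the gas phase. Partner B brings an electronic distortion energy of partner B of 8.4 kcal/mol at B3LYP-D3(BJ)/def2-SVP in the gas phase. Set against these stands an electronic interaction energy of -12.9 kcal/mol between the two distorted partners at the transition state at B3LYP-D3(BJ)/def2-SVP in the gas phase. Over the whole step the calculation gives a reaction energy of -76.0 kcal/mol at M06-2X/def2-TZVP//B3LYP-D3(BJ)/def2-SVP in the gas phase, in electronic energy, between the separate, relaxed molecules of the two sides. The height you wanted is a 4.3 kcal/mol barrier at M06-2X/def2-TZVP//B3LYP-D3(BJ)/def2-SVP in the gas phase, in electronic energy, above the separated molecules. The blind forecast of 12.0 kcal/mol for the barrier in electronic energy above the separated molecules at M06-2X/def2-TZVP//B3LYP-D3(BJ)/def2-SVP in the gas phase proved 7.7 kcal/mol too high.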